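`C[C:6](=O)[O:7]/[CH:3]=[CH:4]\[C:1](c1ccco1)=[O:2]>>C[C:6](=O)[O:2]/[C:1](c1ccco1)=[CH:4]\[CH:3]=[O:7]`

`C[C:6](=O)[O:7]/[CH:3]=[CH:4]\[C:1](c1ccccn1)=[O:2]>>C[C:6](=O)[O:2]/[C:1](c1ccccn1)=[CH:4]\[CH:3]=[O:7]`

The two reactions shown share their class: either one, taken from left to right as drawn, is a 1,5-shift of an acyl group between the two oxygens of an enol ester of a 1,3-dicarbonyl compound.

In the 2-furyl member as in the 2-pyridyl member, the same labelled atoms run in one chain from O2 through C1, C4 and C3 to O7, and the acetyl carbon C6 is attached to one end of that chain. On the left-hand side of each reaction stands an enol acetate with a free ketone: C1 is the ketone carbon, C3 is the enol carbon, and O7 holds the acetyl group. On the right-hand side stands an enol acetate with a free aldehyde: C3 is now the aldehyde carbon, C1 is the enol carbon, and O2 holds the acetyl group. The new bond is O2-C6, and O7-C6 breaks. C1-C4 rises to a double bond, as does C3-O7; O2-C1 drops to a single bond, as does C4-C3. The one group that is changed is the ring on C1. The 2-furyl group is a five-membered ring with an oxygen beside the carbon of attachment; the 2-pyridyl group is a six-membered ring with a nitrogen in that position. On each side of each reaction this ring stands directly on C1, an atom whose bonds change.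

Gas phase and electronic energy are common to the four reaction energies; either member's reaction energy is a difference between the reactant and the product, each at its lowest located minimum: right-hand side less left-hand side; the same structures, those optimised at B3LYP-D3(BJ)/def2-SVP, are used at both levels; reaction energies are ranked with their signs, the more negative being the lower, and not ranked at 1.0 kcal/mol or less apart.

At B3LYP-D3(BJ)/def2-SVP the 2-furyl member shows a reaction energy of 0.9 kcal/mol, the 2-pyridyl member one of 2.0 kcal/mol; the 2-furyl member's reaction energy is the lower of the two, by 1.1 kcal/mol.

For the reaction energy at ωB97M-V/def2-TZVP the calculation returns 2.4 kcal/mol for the 2-furyl member and 3.1 kcal/mol for the 2-pyridyl member; with a difference of 0.7 kcal/mol no lower member is named.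

On paper, the 2-pyridyl member's reaction forwards and the 2-furyl member's backwards add up to an exchange, whose energy is the 2-pyridyl member's reaction energy less the 2-furyl member's.

The shifts from B3LYP-D3(BJ)/def2-SVP to ωB97M-V/def2-TZVP are +1.5 kcal/mol (the 2-furyl member) and +1.1 kcal/mol (the 2-pyridyl member); the difference was +1.1 kcal/mol and becomes +0.7 kcal/mol: a change of 0.4 kcal/mol.

From 234 reactions of this class 310 pairs were formed and counted: by size, reaction energies shift by 0.3 kcal/mol in the median and differences change by 0.3 kcal/mol; eight in ten differences change by no more than 0.8 kcal/mol; ranking is possible at B3LYP-D3(BJ)/def2-SVP for 83 pairs: at ωB97M-V/def2-TZVP the ranking comes out the same in 56, opposite in none, too close to call in 27; that count includes this pair.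

Looking ahead to the next pair of this class, estimate the difference at ωB97M-V/def2-TZVP by the one at B3LYP-D3(BJ)/def2-SVP; eight times out of ten the two lie within 0.8 kcal/mol; the ranking is kept in 56 of 83 ranked pairs; here the difference is no steadier than a single reaction energy, whose median shift is 0.3 kcal/mol against 0.3 kcal/mol; the 0.8 kcal/mol reflects how the differences scatter, not how accurate either level is.

For this pair the rule is off by 0.4 kcal/mol, a miss within the 0.8 kcal/mol that covers eight pairs in ten; and a ranking is possible at B3LYP-D3(BJ)/def2-SVP (the 2-furyl member lower) but not at ωB97M-V/def2-TZVP.

How often such an estimate holds was counted on some computed cases of the class; for further cases it may hold less often.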